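`C[C:3](C)=[C:1](N)/[N:4]=[CH:8]/O`

Two methyl groups on C3, an amino group on C1 and a hydroxyl group on C8 are the substituents at the reacting atoms of the step `C[C:3](C)=[C:1](N)/[N:4]=[CH:8]/O>>C[C:3]1(C)[N:4]2[C:1]1(N)[CH:8]2O`. This step is classed by the bonds that change in it: a carbon-carbon bond forms, a carbon-nitrogen bond forms, a carbon-carbon double bond becomes a single bond and a carbon-nitrogen double bond becomes a single bond; the other members are steps that start from one molecule, taken from a public data set and computed anew, that share this pattern. The sorting looks at the changing bonds and at which of them share an atom, at nothing beyond in the molecule; the members hold up to 9 non-hydrogen atoms.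

The reactant is an open chain in which C3 is doubly bonded to C1, a single bond joins C1 to N4, and N4 is doubly bonded to C8. C8 carries one hydrogen besides its hydroxyl group, and N4 bears no hydrogen. Two bonds form within this one molecule, and each spans a single atom of the chain. C1-C8 is a new bond across N4, and C3-N4 is a new bond across C1. C1-C3 drops to a single bond, and C8-N4 drops to a single bond. The product is a bicyclic compound of two three-membered rings that share the bond between C1 and N4: one ring contains C1, C3 and N4, the other C1, C8 and N4. N4 is now bonded to three ring atoms, C1 to three ring atoms and the amino nitrogen, C3 to two ring atoms and two methyl groups, and C8 to two ring atoms, a hydrogen and the hydroxyl oxygen.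

Barriers from the minimum at the reactant end of the path, in electronic energy, in the gas phase, on geometries optimised at B3LYP-D3(BJ)/def2-SVP. This step's barrier is 71.1 kcal/mol at B3LYP-D3(BJ)/def2-SVP and 67.6 kcal/mol at ωB97M-V/def2-TZVP: it moves by -3.5 kcal/mol. Its class, 91 steps computed alike, has a median of -2.8 kcal/mol for that change, with eight of ten from -6.6 kcal/mol to +1.3 kcal/mol: this step lies inside that span. A median move of -2.8 kcal/mol is less than the scatter around it: the allowance counts for more than the median; the barrier at ωB97M-V/def2-TZVP of a next step computed alike is estimated by its barrier at B3LYP-D3(BJ)/def2-SVP with the class's median added, give or take 4.1 kcal/mol: in the class itself that held for eight of ten or more of the steps. With nothing added this step's barriers at B3LYP-D3(BJ)/def2-SVP and at ωB97M-V/def2-TZVP lie 3.5 kcal/mol apart; with the median added the sum reads 68.3 kcal/mol and misses by 0.7 kcal/mol: within the allowance. The 91 steps counted include this step.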